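`C[N:9]=[N+:3]=[N-:6].CC[C:2](C(=O)OC)=[CH2:7]>>CC[C@:2]1(C(=O)OC)[N:9](C)[N:3]=[N:6][CH2:7]1`

`C[N:9]=[N+:3]=[N-:6].COC(=O)[C:2](CO)=[CH2:7]>>COC(=O)[C@@:2]1(CO)[N:9](C)[N:3]=[N:6][CH2:7]1`

Each of the two reactions drawn here, read from left to right, is a 1,3-dipolar cycloaddition of an azide to an alkene.

Both reactions start from the same dipole, methyl azide, a chain of three nitrogen atoms: N9 bears the methyl group, N3 stands in the middle with a formal positive charge, and N6 stands at the end with a formal negative charge. The alkene in both has a methylene end, C7, doubly bonded to C2, and C2 carries a methyl ester group. In the ethyl member and the hydroxymethyl member alike, two bonds form: N9-C2 joins the methyl-bearing nitrogen to the substituted alkene carbon, and N6-C7 joins the terminal nitrogen to the methylene end. No bond breaks as drawn. C2-C7 drops to a single bond, and N9-N3 drops to a single bond. The one group that is changed stands on C2: an ethyl group in the ethyl member, a hydroxymethyl group in the hydroxymethyl member. C2 is itself a reacting atom, one that gains a bond to N9. Each product has a ring of five atoms, C2, N9, N3, N6 and C7, with a double bond between N3 and N6. C2 in each product is a stereocentre bearing N9, C7, the ester group and the varied group.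

Both levels use one set of geometries, optimised at B3LYP-D3(BJ)/def2-SVP; for either member a barrier is the height above the separated molecules; the numbers compared are electronic energies in the gas phase; a gap is called only where it is larger than 1.0 kcal/mol.

At B3LYP/def2-SVP one finds a barrier of 18.8 kcal/mol for the ethyl member and of 16.1 kcal/mol for the hydroxymethyl member: the hydroxymethyl member has the lower barrier, by 2.7 kcal/mol.

The ethyl member's barrier stands at 10.5 kcal/mol and the hydroxymethyl member's at 8.1 kcal/mol at B3LYP-D3(BJ)/def2-SVP; the hydroxymethyl member's is the lower by 2.4 kcal/mol.

Going from B3LYP/def2-SVP to B3LYP-D3(BJ)/def2-SVP, the barrier of the ethyl member moves by -8.3 kcal/mol, that of the hydroxymethyl member by -8.0 kcal/mol: the gap (the hydroxymethyl member's barrier less the ethyl member's) goes from -2.7 kcal/mol to -2.4 kcal/mol and so moves by 0.3 kcal/mol.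

With 490 pairs of 505 reactions of this class counted, by size, the median move is 7.5 kcal/mol for a barrier and 0.6 kcal/mol for a gap, and eight gaps of ten move by 1.3 kcal/mol or less; 267 of the pairs have a gap that is called at B3LYP/def2-SVP: at B3LYP-D3(BJ)/def2-SVP the order is kept in 218 of these, turned round in 1 and too close to call in 48; the count takes in this pair too.

Should a further pair of this class come up, the gap at B3LYP-D3(BJ)/def2-SVP is usually found within 1.3 kcal/mol of the gap at B3LYP/def2-SVP; a barrier by itself moves by 7.5 kcal/mol in the median, at least twice as far as a gap (0.6 kcal/mol); how true either level is lies outside these numbers.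

For this pair the gap's move is 0.3 kcal/mol: within the 1.3 kcal/mol that covers eight cases of ten; and the order stands: the lower barrier is the hydroxymethyl member's at B3LYP/def2-SVP and at B3LYP-D3(BJ)/def2-SVP.

How often such an estimate holds was counted on some computed cases of the class; for further cases it may hold less often.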